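`COC(=O)O[C:4]1=[C:6](C)[CH2:9][S@@:5](=O)[O:7][CH2:1]1>>COC(=O)O[C:4]([C:6](C)=[CH2:9])=[CH2:1].O=[S:5]=[O:7]`

`COC(=O)[C:4]1=[C:6](C)[CH2:9][S@@:5](=O)[O:7][CH2:1]1>>COC(=O)[C:4]([C:6](C)=[CH2:9])=[CH2:1].O=[S:5]=[O:7]`

The two reactions shown share their class: either one, taken from left to right as drawn, is a retro-hetero-Diels-Alder loss of sulfur dioxide from a sultine to a diene.

Same in the methoxycarbonyloxy member and the methoxycarbonyl member: the left-hand side is one molecule with a ring of six atoms, running C4, C6, C9, S5, O7, C1 and back to C4, with a double bond between C4 and C6 and one oxygen on S5 outside the ring. The right-hand side is two molecules: sulfur dioxide, built from S5, O7 and that outer oxygen, and an open-chain diene with the carbons in the row C1, C4, C6, C9. The bond changes are the same for both members. C9-S5 breaks. C1-O7 breaks. C4-C1 rises to a double bond. C9-C6 rises to a double bond. C6-C4 drops to a single bond. O7-S5 rises to a double bond.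

The one change from member to member is the group on C4. The methoxycarbonyloxy member has the methoxycarbonyloxy group, joined to C4 through an oxygen atom. The methoxycarbonyl member has the methoxycarbonyl group, joined to C4 through its carbonyl carbon. On the left-hand side, C4 is an atom whose bonds change, and it stands next to C1, the carbon bonded to O7. On the right-hand side, the group is still on C4, now an inner carbon of the diene.

For both members the reaction energy is taken between the separate, relaxed molecules of the two sides, right-hand side less left-hand side; the level B3LYP-D3(BJ)/def2-SVP and the gas phase are common to the four reaction energies; reaction energies are ranked with their signs, the more negative being the lower, and not ranked at 1.0 kcal/mol or less apart; structures are not part of the comparison: reactants and products are those of B3LYP-D3(BJ)/def2-SVP, and so are the harmonic frequencies; in the free energies the temperature is 298.15 K and each molecule is an ideal gas at 1 atm; both reactions split one molecule into two; the entropy gained with the new free motion enters only the free energy, with a minus sign.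

The reaction energies in electronic energy are 15.9 kcal/mol (the methoxycarbonyloxy member) and 16.9 kcal/mol (the methoxycarbonyl member); with a difference of 1.0 kcal/mol no lower member is named.

In free energy the reaction energy of the methoxycarbonyloxy member is -0.3 kcal/mol and that of the methoxycarbonyl member 1.0 kcal/mol; the difference comes to 1.3 kcal/mol, and the lower value belongs to the methoxycarbonyloxy member.

Subtracting the methoxycarbonyloxy member's reaction energy from the methoxycarbonyl member's gives the energy of a formal exchange: the methoxycarbonyl member's reaction forwards, the methoxycarbonyloxy member's backwards.

The step from electronic energy to free energy changes the reaction energy of the methoxycarbonyloxy member by -16.2 kcal/mol and that of the methoxycarbonyl member by -15.9 kcal/mol; with its sign, the difference is +1.0 kcal/mol before and +1.3 kcal/mol after the change, 0.3 kcal/mol apart.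

For 306 counted pairs from 266 reactions of the class, one reaction energy shifts by 16.2 kcal/mol and a pair's difference by 0.4 kcal/mol (median sizes); in eight pairs out of ten the difference changes by 0.7 kcal/mol at most; of 159 pairs with a lower member in electronic energy, that member is still the lower in free energy in 138, the other one in none, and the call is too close in 21; this pair is one of the pairs counted for the class.

For a pair of the class that was not counted, carry the difference in electronic energy over unchanged; eight times out of ten the difference in free energy lies within 0.7 kcal/mol of that; in 138 of the 159 ranked pairs the lower member stays the same; for a single reaction energy the median shift is 16.2 kcal/mol: at least twice a difference's 0.4 kcal/mol; agreement between the two settings is counted; the accuracy of the harmonic treatment is a separate matter.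

For this pair the rule is off by 0.3 kcal/mol, a miss within the 0.7 kcal/mol that covers eight pairs in ten; the call is too close in electronic energy; in free energy the lower reaction energy belongs to the methoxycarbonyloxy member.

How often such an estimate holds was counted on some computed cases of the class; for further cases it may hold less often.

Oxidised sulfur needs a larger basis than def2-SVP. With the geometries unchanged, a better level, ωB97M-V/def2-TZVP, gives electronic reaction energies of +10.3 kcal/mol for the methoxycarbonyloxy member and +9.9 kcal/mol for the methoxycarbonyl member. In free energy, by the same corrections as above, they become -5.9 kcal/mol for the methoxycarbonyloxy member and -6.0 kcal/mol for the methoxycarbonyl member, so there the two reaction energies are too close to rank. In free energy the step for the methoxycarbonyl member is therefore downhill, not uphill.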